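How does this four-membered ring open, and what does the climb cost?

Start with the bonds that have to be made and broken, read off the reaction as drawn: `O=[C:1]1[CH:8]=[C:9](Oc2ccccc2)[C@H:7]1F>>O=[C:1]=[CH:8]/[C:9](Oc1ccccc1)=[CH:7]\F`. One bond breaks, C1-C7, the ring bond between the carbonyl carbon and the carbon that carries the fluorine. Nothing joins two atoms that were apart on the left, so no new connection has to form. The remaining changes lie in bonds that stay: C1-C8 rises to a double bond, C9-C7 rises to a double bond, and C8-C9 drops to a single bond.

Take a moment over the left side. The ring holds four atoms, C1, C8, C9 and C7. C1 carries the oxygen, C9 carries the phenoxy group, and C7 carries the fluorine and one hydrogen. On the right the ring is gone, and an open chain runs from the oxygen through C1 and C8 to C9 and on to C7. The phenoxy group still stands on C9, and the fluorine still stands on C7. Leaving the phenyl ring aside, count the double bonds: the left side has two and the right side has three. C1 now carries double bonds to both of its neighbours, the oxygen and C8.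

The step drawn here, read from left to right, is an electrocyclic ring opening of a cyclobutenone to a vinylketene.

That leaves several open questions. How high is the climb for this change? Where along the path does the transition state stand? How much of the ring bond remains at the points we look at? Does the path break into separate stages?

Two conventions come in here. What follows is electronic energy at B3LYP-D3(BJ)/def2-SVP in the gas phase wherever nothing else is named, with each barrier counted from the minimum at the reactant end of the path. By bond order is meant the Wiberg bond order in the IAO basis, by charge the IAO charge.

The step has a single breaking bond, so the distance to follow is the one between C1 and C7. Look at that pair of atoms in the middle of the change. At 50% of the stretch of the path in which the bonds change the electronic energy at B3LYP-D3(BJ)/def2-SVP in the gas phase is 30.9 kcal/mol above the minimum at the reactant end of the path, with C1-C7 at 2.09 Å (bond order 0.44).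

Now, where is the top of the climb? The transition state lies at 56% of the stretch of the path in which the bonds change. Judged by how far the bond changes have come, the transition state is late. How high is that saddle point? The calculation places it at a 31.3 kcal/mol barrier in electronic energy above the minimum at the reactant end of the path at B3LYP-D3(BJ)/def2-SVP in the gas phase, and at a 35.3 kcal/mol barrier in electronic energy above the minimum at the reactant end of the path at ωB97M-V/def2-TZVP//B3LYP-D3(BJ)/def2-SVP in the gas phase.

Is there a second climb along the way? The path has a single stage.

On the product side of the saddle point, look once more at the pair of atoms that used to share the ring bond, C1 and C7. At 96% of the stretch of the path in which the bonds change the electronic energy at B3LYP-D3(BJ)/def2-SVP in the gas phase is 20.4 kcal/mol above the minimum at the reactant end of the path, with C1-C7 at 2.51 Å (bond order 0.11). At 96% of that stretch the path is not yet at its end: the energy there lies 20.5 kcal/mol above the minimum at the product end of the path. The calculation gives a reaction energy of -0.1 kcal/mol in electronic energy between the minima at the two ends of the path at B3LYP-D3(BJ)/def2-SVP in the gas phase. With the geometries unchanged, a better level, ωB97M-V/def2-TZVP, gives this step a reaction energy of +4.1 kcal/mol. In electronic energy the step is therefore uphill, not downhill.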